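`[CH:5]#[N+:4][CH2-:9].COC(OC)[C:1]#[CH:3]>>COC(OC)[C:1]1=[CH:3][CH:5]=[N:4][CH2:9]1`

`[CH:5]#[N+:4][CH2-:9].c1cc([C:1]#[CH:3])ccn1>>c1cc([C:1]2=[CH:3][CH:5]=[N:4][CH2:9]2)ccn1`

Taken from left to right as drawn, each of the two reactions is a 1,3-dipolar cycloaddition of a nitrile ylide to an alkyne.

The dimethoxymethyl member and the 4-pyridyl member share one nitrile ylide on the left-hand side, a chain of C5, N4 and C9 in which C5 carries one hydrogen, N4 a formal positive charge and the methylene end C9 a formal negative charge. Beside it stands a terminal alkyne in each member, with a hydrogen on C3 and the varied group on C1. The right-hand side of each reaction is a single neutral molecule with a five-membered ring of four carbons and one nitrogen. Around that ring the atoms run C1, C3, C5, N4, C9. Two bonds are new on the right-hand side: C5-C3 and C9-C1. No bond is gone outright. The triple bond C3-C1 of the alkyne stands there as a double bond, and the carbon-nitrogen triple bond of the ylide is a double bond as well. The one group that is changed is the substituent on C1. In the dimethoxymethyl member it is a carbon bearing one hydrogen and two methoxy groups; in the 4-pyridyl member it is a pyridine ring joined through the carbon opposite its nitrogen. On each side of both reactions this group is bonded directly to C1, an atom whose bonds change.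

The four numbers rest on the structures optimised at B3LYP-D3(BJ)/def2-SVP, on which the harmonic frequencies are computed at the same level; neither the level nor the medium changes: each number is a reaction energy at B3LYP-D3(BJ)/def2-SVP in the gas phase; a difference of 1.0 kcal/mol or less is too close to call; above that, the lower reaction energy is the more negative or less positive one; a reaction energy is, for both members, the difference between the separate, relaxed molecules of the two sides, left-hand side subtracted from right-hand side; each free energy is that of ideal gases at 1 atm and 298.15 K; two molecules end as one in both reactions: translation and rotation are given up for vibration, a loss of entropy that the free energy counts and the electronic energy does not.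

In electronic energy the dimethoxymethyl member shows a reaction energy of -96.6 kcal/mol, the 4-pyridyl member one of -93.9 kcal/mol; the difference comes to 2.7 kcal/mol, and the lower value belongs to the dimethoxymethyl member.

In free energy, -77.5 kcal/mol is computed as the reaction energy of the dimethoxymethyl member, -75.5 kcal/mol as that of the 4-pyridyl member; the difference comes to 2.0 kcal/mol, and the lower value belongs to the dimethoxymethyl member.

On paper, the 4-pyridyl member's reaction forwards and the dimethoxymethyl member's backwards add up to an exchange, whose energy is the 4-pyridyl member's reaction energy less the dimethoxymethyl member's.

On going from electronic energy to free energy the reaction energy of the dimethoxymethyl member shifts by +19.1 kcal/mol, the one of the 4-pyridyl member by +18.4 kcal/mol; that takes the difference from +2.7 kcal/mol to +2.0 kcal/mol: a change of 0.7 kcal/mol.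

For 330 counted pairs from 305 reactions of the class, the median shift of a reaction energy is 19.2 kcal/mol in size, the median change of a difference 0.4 kcal/mol; eight in ten differences change by 0.8 kcal/mol or less; for the 193 pairs that can be ranked in electronic energy, the ranking in free energy is the same in 169, reversed in none and too close to call in 24; this pair was itself counted for the class.

For a pair of the class that was not counted, take the difference in free energy to be its value in electronic energy: within 0.8 kcal/mol of that value eight times out of ten; the ranking is kept in 169 of 193 ranked pairs; single reaction energies are shifted at least twice as much, 19.2 kcal/mol against 0.4 kcal/mol in the median; the accuracy of the harmonic treatment is not what these counts test.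

Carried over unchanged, this pair's difference would be off by 0.7 kcal/mol, within the 0.8 kcal/mol allowed; the dimethoxymethyl member stays the lower member, in electronic energy and in free energy.

How often such an estimate holds was counted on some computed cases of the class; for further cases it may hold less often.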